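What can be read off the drawing before any number is asked for? The starting ether is `Fc1ccc(/[CH:9]=[CH:4]\[CH2:5][O:2][CH:7]=[CH2:3])cc1`. O2 links the methylene C5 to the vinyl carbon C7, and C7 carries the terminal methylene C3. On the other side C5 is joined to C4, and C4 is double-bonded to C9, which bears the para-fluorophenyl ring, cis to C5 across that double bond. Six atoms are thus in play. C3-C9 forms and O2-C5 breaks. C7-O2 rises to a double bond, C5-C4 rises to a double bond, C3-C7 drops to a single bond and C4-C9 drops to a single bond. The product is an aldehyde with a new stereocentre at C9.

Where is the fork? The bonds are the same on both paths. The reacting atoms form a ring of six at the transition state, and this ring is a boat on one path, giving `C=C[C@@H](CC=O)c1ccc(F)cc1`, and a chair on the other, giving `C=C[C@H](CC=O)c1ccc(F)cc1`. These two products are mirror images, and the hand drawn is arbitrary: the ether is achiral, so each path gives both enantiomers.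

From the structures alone, the forecaster reasoned that an open-chain ether with no tether should keep the ordinary preference for the chair. It reasoned that the cis aryl group would have to stand pseudo-axial in the chair, and that this should close part of the ordinary gap. The forecaster expected that the chair path would still have the lower barrier, with a reduced margin.

An energy is needed now, and its convention has to be known: the level is ωB97M-V/def2-TZVP//B3LYP-D3(BJ)/def2-SVP in the gas phase and the energies are given in electronic energy, unless something else is named; a barrier is counted from the reactant at its lowest located minimum. On the order of the two barriers, the blind forecast that the chair path would have the lower barrier holds: the barrier in electronic energy above the reactant at its lowest located minimum at ωB97M-V/def2-TZVP//B3LYP-D3(BJ)/def2-SVP in the gas phase on the chair path, 36.2 kcal/mol, is lower than that on the boat path, 40.7 kcal/mol. As to the size of the difference, the blind forecast of 3.0 kcal/mol for the gap by which the chair path would lie below the other, both barriers taken in electronic energy above the reactant at its lowest located minimum at ωB97M-V/def2-TZVP//B3LYP-D3(BJ)/def2-SVP in the gas phase, came out 1.5 kcal/mol too small, which counts as a hit.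

What does that amount to as a verdict? In the calculation the barrier in electronic energy above the reactant at its lowest located minimum at ωB97M-V/def2-TZVP//B3LYP-D3(BJ)/def2-SVP in the gas phase of the chair path lies 4.5 kcal/mol below that of the boat path, and the chair path is favoured over the boat path, of the paths computed. Do the two products differ in energy? Here the reaction energy in electronic energy between the separate, relaxed molecules of the two sides at ωB97M-V/def2-TZVP//B3LYP-D3(BJ)/def2-SVP in the gas phase on the boat path, -15.6 kcal/mol, and that on the chair path, -15.6 kcal/mol, are about the same.

What sets the two saddle points apart? The lengths come next. The optimised boat structure shows 2.50 Å for C3-C9 and 2.04 Å for O2-C5 at the boat transition state. The chair structure shows 2.42 Å for C3-C9 and 1.98 Å for O2-C5 at the chair transition state.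

How far have the bonds come? One definition is required: by bond order is meant the Wiberg bond order in the IAO basis, at B3LYP-D3(BJ)/def2-SVP. By that yardstick the mean share of their change in bond order that the two forming and breaking bonds have made at the boat transition state, 46%, and that at the chair transition state, 44%, are about the same, and the transition state is central in both paths. Which of the two bonds has moved further? For the boat, at the boat transition state, O2-C5 is further along than C3-C9; for the chair, at the chair transition state, O2-C5 is further along than C3-C9. On how evenly the changes run, the synchronicity at the chair transition state, 0.65, is larger than that at the boat transition state, 0.59.

Does the C3-C9 distance at the transition state go along with the barrier here? In this pair the lower barrier in electronic energy above the reactant at its lowest located minimum at ωB97M-V/def2-TZVP//B3LYP-D3(BJ)/def2-SVP in the gas phase goes with the shorter C3-C9 distance at the transition state.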